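For the step `CO/[CH:8]=[CH:7]\[CH:9]=[CH2:5].c1coc([CH:1]=[O:3])n1>>CO[C@@H:8]1[CH:7]=[CH:9][CH2:5][O:3][C@@H:1]1c1ncco1`, what is the barrier, and how many figures can rightly carry that name?

The bonds to be made are C8-C1 and C5-O3, and the drawing shows no atom pair coming apart. In the same step C8-C7, C9-C5 and C1-O3 each drop to a single bond, and C7-C9 rises to a double bond. C8 carries the methoxy group, and C5 is the methylene end of the chain C8, C7, C9, C5. C1 is the aldehyde carbon, joined to a five-membered ring that holds one oxygen and one nitrogen, and O3 is its oxygen. So a new ring closes through C8, C7, C9, C5, O3 and C1, six atoms in all, with C8 and C1 as its two new stereocentres. As drawn, from left to right, this step is a hetero-Diels-Alder reaction of a diene with a heterodienophile. The transition state is exo, and its reacting atoms form that ring of six.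

That leaves the questions of energy. How high does the saddle point stand above the two separated molecules? What happens to that figure as each further term enters? Where does the step end?

Unless something else is named, barriers are counted from the separated molecules and given in electronic energy, in the gas phase, at ωB97M-V/def2-TZVP//B3LYP-D3(BJ)/def2-SVP. For this saddle point the calculation gives a 28.9 kcal/mol barrier at ωB97M-V/def2-TZVP//B3LYP-D3(BJ)/def2-SVP in the gas phase, in electronic energy, above the separated molecules.

Zero-point energy is the first term to enter, and with it the step has a 30.8 kcal/mol barrier at ωB97M-V/def2-TZVP//B3LYP-D3(BJ)/def2-SVP in the gas phase, in electronic energy with zero-point energy, above the separated molecules. Enthalpy comes next, with a 29.8 kcal/mol barrier at ωB97M-V/def2-TZVP//B3LYP-D3(BJ)/def2-SVP in the gas phase, in enthalpy, above the separated molecules. The barrier, counted from the separated molecules, moves by 0.9 kcal/mol when enthalpy takes the place of electronic energy at B3LYP-D3(BJ)/def2-SVP in the gas phase: the two values count as about the same.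

Free energy in its harmonic form follows, and the step then has a 45.0 kcal/mol barrier at ωB97M-V/def2-TZVP//B3LYP-D3(BJ)/def2-SVP in the gas phase, in free energy (harmonic, 1 atm), above the separated molecules. The barrier, counted from the separated molecules, rises by 16.1 kcal/mol when free energy (harmonic, 1 atm) takes the place of electronic energy at B3LYP-D3(BJ)/def2-SVP in the gas phase.

The treatment of low modes after Grimme gives each vibration an entropy between that of a harmonic oscillator and that of a free rotor, closer to the rotor the softer the vibration, while zero-point energy and enthalpy stay harmonic. Applied to this saddle point, that treatment yields a 45.2 kcal/mol barrier at ωB97M-V/def2-TZVP//B3LYP-D3(BJ)/def2-SVP in the gas phase, in free energy (low modes after Grimme, 1 atm), above the separated molecules.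

The standard state is the last thing to vary. With the molar standard state, the low-mode treatment leaves a 43.3 kcal/mol barrier at ωB97M-V/def2-TZVP//B3LYP-D3(BJ)/def2-SVP in the gas phase, in free energy (low modes after Grimme, 1 M), above the separated molecules. The harmonic treatment at that standard state comes to a 43.1 kcal/mol barrier at ωB97M-V/def2-TZVP//B3LYP-D3(BJ)/def2-SVP in the gas phase, in free energy (harmonic, 1 M), above the separated molecules.

The step ends with a reaction energy of -11.4 kcal/mol at B3LYP-D3(BJ)/def2-SVP in the gas phase, in electronic energy, between the minima at the two ends of the path. The path has a reaction energy of -18.1 kcal/mol at ωB97M-V/def2-TZVP//B3LYP-D3(BJ)/def2-SVP in the gas phase, in electronic energy, between the minima at the two ends of the path.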